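Notes for later, one step only: `[c:2]1([n:6][n:3][c:8](C)[n:9][n:7]1)-c1ccc(C(Nc2nc(-c3ccc(Cl)cc3)c3c([C@@H](CCC3)C)n2)=O)cc1.CO[CH:4]=[CH2:5]>>c1cc(ccc1Cl)-c1nc(nc2c1CCC[C@H]2C)NC(c1ccc([C@@:2]23[N:6]=[N:3][C@@:8]([C@@H:4]([CH2:5]2)OC)([N:9]=[N:7]3)C)cc1)=O`.

The forecaster's first thought was that the oxygen lone pair of the methyl vinyl ether would push density onto C5. The forecaster was given the drawings, the bonds that change, the method and what was asked, but no number. The forecaster reasoned that C5 would be the nucleophilic end of the alkene. The forecaster expected C5 to attack the ring carbon better able to accept charge. The forecaster mistakenly judged that C2 would be that carbon because its aryl ring with the para amide carbonyl would be mildly withdrawing; such an acceptor instead makes the far tetrazine carbon, C8, the more electrophilic end. The forecaster thought the methyl group on C8 would donate. The forecaster expected C2-C5 to be the shorter of the new bonds at the transition state. The forecaster expected C8-C4 to be clearly longer because C4 would develop oxocarbenium-like character. In line with the mistaken premise about C2, the forecaster argued that the methyl-bearing C8 would be less electrophilic.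

For the height of the step, the forecaster judged that the tetrazine ring would pay a price. The forecaster reasoned that methoxy activation and the aryl acceptor would lower the barrier. The forecaster expected the methyl group to raise it slightly.

Now the drawing itself, read atom by atom.

As drawn, the step is a cycloaddition of an alkene to a tetrazine, as far as the bicycle that still holds nitrogen.

The six-membered ring of the substrate runs C2, N7, N9, C8, N3, N6 and back to C2. C2 carries an aryl ring with the amide in para position, and C8 carries a methyl group. In the methyl vinyl ether, C4 bears the methoxy group and C5 is the terminal methylene. In the product, C2-C5 and C8-C4 have formed. C5-C4 becomes a single bond. N9-N7 and N6-N3 each rise to a double bond. The ring bonds N7-C2, C2-N6, C8-N9 and C8-N3 each drop to a single bond. The product is a bicycle: the two-carbon bridge of C5 and C4 joins C2 and C8, and the nitrogen pairs N7, N9 and N3, N6 form the other bridges.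

Time for the energies.

The neural network potential OrbMol v2 gave energies and coordinates. The potential approximates ωB97M-V with def2-TZVPD. A small network taught on similar steps at the potential's target DFT level corrected both geometries and energies.

Numbers mean gas-phase electronic energy, measured from the partners' complex.

How high is this step? The calculation lands on a barrier of 21.7 kcal/mol. The blind forecast of 16.5 kcal/mol for the barrier was 5.2 kcal/mol too low. Just one starting arrangement and conformer of the partners was followed.

For the two sides of the step, the computed figure is a -10.3 kcal/mol reaction energy from the first minimum to the last.

Now the bonds at the saddle point. GFN2-xTB supplied the Wiberg bond orders and the charges.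

The nitrogen pairs show a bond order of 1.54 for N9-N7 in the transition structure and a bond order of 1.56 for N6-N3. Around C2 the ring bonds stand at a bond order of 1.19 for N7-C2 and a bond order of 1.17 for C2-N6. Around C8 the computed structure has a bond order of 1.25 for C8-N9 and a bond order of 1.24 for C8-N3. In the alkene part I note a bond order of 1.43 for C5-C4. The new bonds come in with a bond order of 0.41 for C2-C5 and a bond order of 0.25 for C8-C4.

For scale, the product carries C2-C5 of length 1.55 Å in the path's last minimum and C8-C4 at 1.56 Å at the product end.

Now the distances at the saddle point, where the computed structure has C2-C5 measuring 1.99 Å in the transition structure. The guess of 2.07 Å for C2-C5 ended up 0.08 Å too long.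

Turning to the bond at the methyl-bearing carbon, the same structure shows C8-C4 at 2.21 Å in the transition state. The guess of 2.43 Å for C8-C4 proved 0.22 Å too long.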